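Which bonds have to be made, and which broken, in `C[C:9]#[N+:7][CH2-:8].CC(C)(C)[C:4]#[C:1]C>>CC(C)(C)[C:4]1=[C:1](C)[C:9](C)=[N:7][CH2:8]1`?

The step drawn here, read from left to right, is a 1,3-dipolar cycloaddition of a nitrile ylide to an alkyne.

Two bonds form, C9-C1 and C8-C4, and none is drawn as breaking.

What does each partner bring to those bonds? The nitrile ylide is a chain of three reacting atoms, C9, N7 and C8. C9 carries a methyl group and is triple-bonded to N7, which bears the formal positive charge. C8 is a methylene end and bears the formal negative charge. In the alkyne, C1 and C4 are the two triply bonded carbons: C1 carries a methyl group and C4 a tert-butyl group.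

Which end goes to which alkyne carbon? C9, the methyl-bearing end of the ylide, bonds to C1, the methyl-bearing alkyne carbon. C8 bonds to C4, the carbon with the tert-butyl group.

What is new in the product? It has a five-membered ring and no formal charges. C1-C4 is now a double bond, and the link between C9 and N7 is drawn double.

Counted from the complex of the two partners: electronic energies, gas phase, geometries from B3LYP-D3(BJ)/def2-SVP throughout. From B3LYP/def2-SVP to B3LYP-D3(BJ)/def2-SVP this step's barrier goes from 17.5 kcal/mol to 16.0 kcal/mol: by -1.5 kcal/mol. Its class, 42 steps computed alike, has a median of -1.7 kcal/mol for that change, with eight of ten from -2.8 kcal/mol to -0.5 kcal/mol: this step lies inside that span. What carries over to a next step computed alike is the barrier at B3LYP/def2-SVP plus the class's median, with an allowance of 1.2 kcal/mol, as an estimate of the barrier at B3LYP-D3(BJ)/def2-SVP: the sum lay that near in eight of ten or more of the steps counted. Two distances for this step: 1.5 kcal/mol between its barriers at B3LYP/def2-SVP and at B3LYP-D3(BJ)/def2-SVP as they stand, 0.2 kcal/mol once the median is added (15.8 kcal/mol): the latter is within the allowance. This step is itself among the 42 steps counted.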